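Notes to self on a forecast-versus-calculation check. What the forecaster could see: the two reactants, `[H]/[N:2]=[CH:7]/C` and `C[CH:3]([OH:1])[CH2:5]N`, the two products, `C[CH:3]=[O:1]` and `C[CH:7]([NH2:2])[CH2:5]N`, and the bonds that change. What it could not see: any number of the calculation, be it an energy, a length or a bond order.

Reading the drawn structures myself. In the amino alcohol, C3 carries O1, a methyl group and C5, and C5 carries the amino group. O1 carries H1. In the imine, N2 is doubly bonded to C7, which carries a methyl group. Between reactants and products, C7-C5 forms and N2-H1 forms. C5-C3 breaks and H1-O1 breaks. C3-O1 rises to a double bond, and C7-N2 drops to a single bond. The six atoms O1, H1, N2, C7, C5 and C3 make up the ring of reacting atoms at the transition state.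

Now the forecaster's line of thought. The forecaster reasoned that handing over an alkyl carbon inside such a ring should cost more than handing over a hydrogen. It reasoned that a saturated carbon would have to be partly bonded to two partners at once, with poor overlap. On the credit side the forecaster thought of the new carbon-oxygen double bond and the new bond from nitrogen to hydrogen. It expected only mild help from the substituents on C5 and C3, and it expected the methyl group on C7 to get slightly in the way of attack. From this the forecaster concluded that the barrier should be high for a gas-phase step with no solvent to assist. For the geometry, the forecaster pictured C5-C3 as strongly stretched but not completely gone. It expected the proton to be only partly handed to N2, with N2-H1 well above a normal bonded distance. The forecaster judged that heavy-atom change and proton transfer would each stand at about the middle, so it guessed a central transition state.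

The RGD1 data set gives the saddle point and the energies: electronic energies at B3LYP-D3/TZVP in the gas phase, each side as the set optimised it, each molecule on its own. Ours, on the set's geometries, are the bond orders (Wiberg, IAO basis) and the IAO charges, at B3LYP-D3(BJ)/def2-SVP. The set assigned the saddle point to this reaction with a trained classifier, and it reports no path followed from it at a DFT level.

Geometry comes before energies. For the carbon-carbon bond that breaks, the optimised saddle point has C5-C3 measuring 2.24 Å at the transition state; the forecast of 2.15 Å for C5-C3 came out 0.09 Å too short, which counts as a hit. Its bond order puts a second number on the same bond: C5-C3 has made 56% of its change in bond order. The carbon-carbon bond that forms is the other side of C5, and the structure shows C7-C5 measuring 2.55 Å. Comparing the two bonds at C5: at the transition state, C7-C5 is less advanced than C5-C3.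

Next the proton. At the nitrogen side the calculation finds N2-H1 measuring 1.07 Å at the transition state. The forecast of 1.25 Å for N2-H1 came out 0.18 Å too long. On the oxygen side the same picture has H1-O1 measuring 1.53 Å. In shares of change, N2-H1 has made 76% of its change in bond order, and H1-O1 has made 80% of its change in bond order. Set against the forming carbon-carbon bond: the bond order of C7-C5 at the transition state, 0.26, is smaller than that of N2-H1, 0.71. Set against the breaking one: N2-H1 is further along than C5-C3 at the transition state.

The two bonds that only change order are worth a line for later. The saddle point carries a bond order of 1.49 for C3-O1 at the transition state and a bond order of 1.49 for C7-N2.

Averaging over the ring: the four forming and breaking bonds have made 60% of their change in bond order on average. As for where the saddle point sits, the blind forecast that the transition state would be central holds: the saddle point is central.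

Energies, kept for the end. The balance between the two sides is a reaction energy of -6.3 kcal/mol. For the back reaction the data set has a reverse barrier above the separate products that comes to 63.3 kcal/mol. In the forward direction the climb comes out as a 57.0 kcal/mol barrier above the separate reactants; the blind forecast of 46.0 kcal/mol for the barrier came out 11.0 kcal/mol too low. A second calculation, at the more reliable ωB97M-V/def2-TZVP//B3LYP-D3(BJ)/def2-SVP and with each molecule at its lowest located minimum, gives this step a forward barrier of 69.0 kcal/mol.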